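What has to happen at the atoms of `[H]/N=[C:3]([O:7]C)/[C:1](C)=[CH:6]\C>>C[O:7][CH:6](C)[C:1](C)=[C:3]=N`, and what correction does its barrier take?

The bonds to make and break are these: C6-O7 forms and C3-O7 breaks. In this step a carbon-oxygen bond forms, a carbon-oxygen bond breaks, a carbon-carbon single bond becomes a double bond and a carbon-carbon double bond becomes a single bond; the steps of its class, steps that start from one molecule, taken from two public data sets and computed anew, all share this pattern of bonds between the same elements. The sorting looks at the changing bonds and at which of them share an atom, at nothing beyond in the molecule; the members hold up to 10 non-hydrogen atoms.

Let us read the reactant patiently from C3 outward. It is one open-chain molecule. C3 carries three things: O7 of a methoxy group, a double bond to a nitrogen that bears a hydrogen, and a single bond to C1. C1 carries a methyl group and is double-bonded to C6, and C6 carries one hydrogen and a methyl group. Now to the two carbon-carbon bonds: C1-C6 drops to a single bond, and C3-C1 rises to a double bond. At the saddle point the reacting atoms C1, C3, O7 and C6 form a ring of four atoms. Two things are new in the product. C6 now bears the methoxy group through O7, beside its hydrogen, its methyl group and C1. And two cumulated double bonds run from C1 through C3 to the nitrogen, with C3 bearing nothing but those two double bonds.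

The two barriers told here count from the minimum at the reactant end of the path; in this class one molecule passes through the saddle point; all at B3LYP-D3(BJ)/def2-SVP in the gas phase, the geometries and harmonic frequencies too. The zero-point energy is the vibrational energy left at absolute zero; the saddle point's share less the starting point's is added to the electronic barrier. -3.3 kcal/mol: that is the correction of this step, whose barrier is 69.7 kcal/mol in electronic energy and 66.4 kcal/mol with zero-point energy. Four in five of 284 counted steps of the class show a correction from -3.2 kcal/mol to -1.6 kcal/mol, median -2.5 kcal/mol; this step's correction lies under that range. An estimate for a further step of the class: its electronic barrier with 2.5 kcal/mol taken off, give or take 0.9 kcal/mol; at least four counted steps in five bear that out. For this step the median correction gives 67.2 kcal/mol, the computed barrier 66.4 kcal/mol: a gap of 0.8 kcal/mol, inside the margin; the margin is the longer of that range's two sides from the median, so a step beyond the end nearer the median can still lie inside it.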